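Which bonds have to be made and broken in `COC[C:1]([C-:9](S(C)(=O)=O)[N+:6](C)=[CH2:4])=[O:8]>>COC[C:1]1=[C:9](S(C)(=O)=O)[N:6](C)[CH2:4][O:8]1`? Read it with me. One bond forms, C4-O8, joining the methylene end on N6 to the carbonyl oxygen on C1, and nothing is drawn as breaking. Around that new bond the drawing rearranges: C9-C1 rises to a double bond, N6-C4 drops to a single bond, and C1-O8 drops to a single bond. The reactant carries a formal plus on N6 and a formal minus on C9, and the product is drawn with both charges gone. Its five-membered ring runs through C1, C9, N6, C4 and O8. As drawn, from left to right, this step is a ring closure of an acyl azomethine ylide to a 4-oxazoline.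

How high is the barrier to this step? And when you say "the barrier", which number do you mean? Fix the convention before any figure: energies are given in electronic energy at ωB97M-V/def2-TZVP//B3LYP-D3(BJ)/def2-SVP in the gas phase and a barrier is counted from the reactant at its lowest located minimum, unless something else is named. On that footing, the calculation gives a 1.9 kcal/mol barrier in electronic energy above the reactant at its lowest located minimum at ωB97M-V/def2-TZVP//B3LYP-D3(BJ)/def2-SVP in the gas phase.

Now walk through the kinds of energy, one at a time. Bring in zero-point energy and you have a 1.9 kcal/mol barrier in electronic energy with zero-point energy above the reactant at its lowest located minimum at ωB97M-V/def2-TZVP//B3LYP-D3(BJ)/def2-SVP in the gas phase. What about enthalpy? There you find a 1.4 kcal/mol barrier in enthalpy above the reactant at its lowest located minimum at ωB97M-V/def2-TZVP//B3LYP-D3(BJ)/def2-SVP in the gas phase. And free energy? The harmonic treatment yields a 2.4 kcal/mol barrier in free energy (harmonic, 1 atm) above the reactant at its lowest located minimum at ωB97M-V/def2-TZVP//B3LYP-D3(BJ)/def2-SVP in the gas phase. Switch the standard state and you read a 2.4 kcal/mol barrier in free energy (harmonic, 1 M) above the reactant at its lowest located minimum at ωB97M-V/def2-TZVP//B3LYP-D3(BJ)/def2-SVP in the gas phase.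

Then come the soft vibrations. The treatment of low modes after Grimme gives each vibration an entropy between that of a harmonic oscillator and that of a free rotor, closer to the rotor the softer the vibration, while zero-point energy and enthalpy stay harmonic. With it, you arrive at a 2.3 kcal/mol barrier in free energy (low modes after Grimme, 1 atm) above the reactant at its lowest located minimum at ωB97M-V/def2-TZVP//B3LYP-D3(BJ)/def2-SVP in the gas phase. Switch the standard state once again and you have a 2.3 kcal/mol barrier in free energy (low modes after Grimme, 1 M) above the reactant at its lowest located minimum at ωB97M-V/def2-TZVP//B3LYP-D3(BJ)/def2-SVP in the gas phase.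

What happens if you keep the geometries and change the level? One set of structures, the saddle point and the minima on both sides as optimised at B3LYP-D3(BJ)/def2-SVP, gives a barrier in electronic energy above the reactant at its lowest located minimum in the gas phase of 4.2 kcal/mol at B3LYP-D3(BJ)/def2-SVP, 2.7 kcal/mol at B3LYP-D3(BJ)/6-31G(d), 4.3 kcal/mol at M06-2X/def2-TZVP, 1.8 kcal/mol at PBE0-D3(BJ)/def2-TZVP and 1.9 kcal/mol at ωB97M-V/def2-TZVP. Now take the levels against the geometry's own, one by one. Set against B3LYP-D3(BJ)/def2-SVP, B3LYP-D3(BJ)/6-31G(d)//B3LYP-D3(BJ)/def2-SVP lowers the barrier, counted from the reactant at its lowest located minimum, by 1.5 kcal/mol; both barriers are in electronic energy in the gas phase. Next, set against B3LYP-D3(BJ)/def2-SVP, M06-2X/def2-TZVP//B3LYP-D3(BJ)/def2-SVP moves the barrier, counted from the reactant at its lowest located minimum, by 0.1 kcal/mol: the two values count as about the same; both barriers are in electronic energy in the gas phase. And the third comparison: set against B3LYP-D3(BJ)/def2-SVP, PBE0-D3(BJ)/def2-TZVP//B3LYP-D3(BJ)/def2-SVP lowers the barrier, counted from the reactant at its lowest located minimum, by 2.4 kcal/mol; both barriers are in electronic energy in the gas phase.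

Last, what do the continuum models do? Begin with this one: the barrier, counted from the reactant at its lowest located minimum, rises by 1.1 kcal/mol on the way from the gas phase into a conductor-like polarizable continuum model of acetonitrile, at B3LYP-D3(BJ)/def2-SVP, in electronic energy. With the second model of that solvent, the barrier, counted from the reactant at its lowest located minimum, moves by 0.6 kcal/mol on the way from the gas phase into the SMD (solvation model based on density) continuum model of acetonitrile, at B3LYP-D3(BJ)/def2-SVP, in electronic energy: the two values count as about the same. Turn to the other solvent, and the barrier, counted from the reactant at its lowest located minimum, moves by 0.6 kcal/mol on the way from the gas phase into a conductor-like polarizable continuum model of toluene, at B3LYP-D3(BJ)/def2-SVP, in electronic energy: the two values count as about the same. Its second model completes the set: the barrier, counted from the reactant at its lowest located minimum, moves by 0.2 kcal/mol on the way from the gas phase into the SMD (solvation model based on density) continuum model of toluene, at B3LYP-D3(BJ)/def2-SVP, in electronic energy: the two values count as about the same.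

Where does the step lead? The step shows a -8.1 kcal/mol reaction energy in electronic energy between the minima at the two ends of the path at B3LYP-D3(BJ)/def2-SVP in the gas phase. It also has a -14.5 kcal/mol reaction energy in electronic energy between the minima at the two ends of the path at ωB97M-V/def2-TZVP//B3LYP-D3(BJ)/def2-SVP in the gas phase.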